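Which groups sit on the reacting atoms of `FC(F)(F)c1ccc([N:3]=[N+:1]=[N-:4])cc1.CO[C:9](C)=[CH2:2]>>CO[C@:9]1(C)[N:4]=[N:1][N:3](c2ccc(C(F)(F)F)cc2)[CH2:2]1`? C9 bears a methoxy group and a methyl group, and its partner in the double bond, C2, is a methylene end. N3 bears the aryl ring, which holds a trifluoromethyl group para to N3, while N1 and N4 complete the azide chain with N4 at its free end. N3-C2 and N4-C9 form. The product holds a five-membered ring.

As drawn, from left to right, this step is a 1,3-dipolar cycloaddition of an azide to an alkene.

How high should the barrier be, and how much energy should the step release? The forecaster reasoned that an electron-rich enol ether and an electron-poor aryl azide make a complementary pair. That pair would bring the barrier down against a plain alkene. The two groups on C9 should make the N4-C9 bond harder to form. The forecaster reasoned that the two new sigma bonds would make the step release energy. It thought that the weakened nitrogen-nitrogen linkage of the ring and the lost conjugation of the enol ether would pay back part of that gain.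

What, then, is the barrier? Unless the sentence names something else, read every energy as electronic energy at ωB97M-V/def2-TZVP on geometries from B3LYP-D3(BJ)/def2-SVP in the gas phase and every barrier as measured from the separated molecules. The calculation places the saddle point at a barrier of 26.5 kcal/mol at ωB97M-V/def2-TZVP//B3LYP-D3(BJ)/def2-SVP in the gas phase, in electronic energy, above the separated molecules. The blind forecast of 17.0 kcal/mol for the barrier in electronic energy above the separated molecules at ωB97M-V/def2-TZVP//B3LYP-D3(BJ)/def2-SVP in the gas phase came out 9.5 kcal/mol too low.

What becomes of this number as the kind of energy changes? Zero-point energy comes first, with a barrier of 27.1 kcal/mol at ωB97M-V/def2-TZVP//B3LYP-D3(BJ)/def2-SVP in the gas phase, in electronic energy with zero-point energy, above the separated molecules. Enthalpy is next, with a barrier of 26.8 kcal/mol at ωB97M-V/def2-TZVP//B3LYP-D3(BJ)/def2-SVP in the gas phase, in enthalpy, above the separated molecules. Free energy brings a barrier of 39.5 kcal/mol at ωB97M-V/def2-TZVP//B3LYP-D3(BJ)/def2-SVP in the gas phase, in free energy (harmonic, 1 atm), above the separated molecules.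

The treatment of low modes after Grimme gives each vibration an entropy between that of a harmonic oscillator and that of a free rotor, closer to the rotor the softer the vibration, and it leaves zero-point energy and enthalpy harmonic. With that treatment the saddle point stands at a barrier of 40.7 kcal/mol at ωB97M-V/def2-TZVP//B3LYP-D3(BJ)/def2-SVP in the gas phase, in free energy (low modes after Grimme, 1 atm), above the separated molecules. Changing the standard state leaves a barrier of 37.6 kcal/mol at ωB97M-V/def2-TZVP//B3LYP-D3(BJ)/def2-SVP in the gas phase, in free energy (harmonic, 1 M), above the separated molecules for the harmonic treatment. The same change gives a barrier of 38.8 kcal/mol at ωB97M-V/def2-TZVP//B3LYP-D3(BJ)/def2-SVP in the gas phase, in free energy (low modes after Grimme, 1 M), above the separated molecules for the treatment of low modes.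

From where is the barrier counted? The two partners also form a complex at the reactant end of the path, and from that minimum the calculation has a barrier of 27.3 kcal/mol at ωB97M-V/def2-TZVP//B3LYP-D3(BJ)/def2-SVP in the gas phase, in electronic energy, above the complex of the two partners. Free energy from the same minimum comes to a barrier of 30.2 kcal/mol at ωB97M-V/def2-TZVP//B3LYP-D3(BJ)/def2-SVP in the gas phase, in free energy (harmonic, 1 atm), above the complex of the two partners.

Where does the step lead? The path ends with a -27.8 kcal/mol reaction energy at ωB97M-V/def2-TZVP//B3LYP-D3(BJ)/def2-SVP in the gas phase, in electronic energy, between the minima at the two ends of the path. Beside it stands a -22.3 kcal/mol reaction energy at B3LYP-D3(BJ)/def2-SVP in the gas phase, in electronic energy, between the minima at the two ends of the path. The calculation also has a -28.7 kcal/mol reaction energy at ωB97M-V/def2-TZVP//B3LYP-D3(BJ)/def2-SVP in the gas phase, in electronic energy, between the separate, relaxed molecules of the two sides. The blind forecast of -22.0 kcal/mol for the reaction energy in electronic energy between the separate, relaxed molecules of the two sides at ωB97M-V/def2-TZVP//B3LYP-D3(BJ)/def2-SVP in the gas phase came out 6.7 kcal/mol too high.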